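`CC(=O)OC[CH2:9][C:6](=O)[N:5]=[N+:1]=[N-:7]>>CC(=O)OC[CH2:9][N:5]=[C:6]=O.[N:1]#[N:7]`

`C[Si](C)(C)O[CH2:9][C:6](=O)[N:5]=[N+:1]=[N-:7]>>C[Si](C)(C)O[CH2:9][N:5]=[C:6]=O.[N:1]#[N:7]`

The pair shown is made of two reactions of a single class: each time, from left to right as drawn, a Curtius rearrangement.

The acetoxymethyl member and the trimethylsiloxy member share one reacting skeleton. Each has an acyl azide on the left-hand side, with C9 bonded to the carbonyl carbon C6, C6 bonded to N5, and N5, N1 and N7 making up the azide. Each has two molecules on the right-hand side, an isocyanate and dinitrogen. The isocyanate contains C9, N5 and C6, with N5 between the two carbons; the dinitrogen consists of N1 and N7. The right-hand side has one bond that the left-hand side lacks, C9-N5, and two bonds are gone, C9-C6 and N5-N1. C6-N5, single on the left-hand side, rises to a double bond, and N1-N7, drawn double on the left-hand side, is drawn triple on the right-hand side. The one group that is changed is the group on C9. In the acetoxymethyl member it is an acetoxymethyl group, joined to C9 through its methylene carbon; in the trimethylsiloxy member it is a trimethylsiloxy group, joined to C9 through its oxygen. On both sides of each reaction the group sits on C9 itself, an atom whose bonds change: C9 links it to C6 on the left-hand side and to N5 on the right-hand side.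

At neither level is a structure relaxed again: reactants and products stand as optimised at B3LYP-D3(BJ)/def2-SVP; neither the kind of energy nor the medium changes: each number is an electronic reaction energy in the gas phase; lower means further towards the negative; at 1.0 kcal/mol or less apart, two reaction energies are too close to call; for both members the reaction energy is taken between the separate, relaxed molecules of the two sides, right-hand side less left-hand side.

At B3LYP/def2-SVP the reaction energy of the acetoxymethyl member is -46.9 kcal/mol and that of the trimethylsiloxy member -48.9 kcal/mol: the trimethylsiloxy member is lower in reaction energy by 2.0 kcal/mol.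

The acetoxymethyl member's reaction energy at B3LYP-D3(BJ)/def2-SVP amounts to -44.5 kcal/mol, the trimethylsiloxy member's to -46.5 kcal/mol; the difference comes to 2.0 kcal/mol, and the lower value belongs to the trimethylsiloxy member.

Subtracting the acetoxymethyl member's reaction energy from the trimethylsiloxy member's gives the energy of a formal exchange: the trimethylsiloxy member's reaction forwards, the acetoxymethyl member's backwards.

Between B3LYP/def2-SVP and B3LYP-D3(BJ)/def2-SVP the shifts in reaction energy are +2.4 kcal/mol for the acetoxymethyl member, +2.4 kcal/mol for the trimethylsiloxy member: the difference stays at -2.0 kcal/mol, the same to the tenth.

For this class the count runs over 297 pairs, which draw on 203 reactions: 0.3 kcal/mol is the median size of a difference's change, 3.1 kcal/mol that of a reaction energy's shift; in eight pairs out of ten the change is 1.0 kcal/mol or less; of 145 pairs with a lower member at B3LYP/def2-SVP, that member is still the lower at B3LYP-D3(BJ)/def2-SVP in 126, the other one in none, and the call is too close in 19; this pair was itself counted for the class.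

In the case of one more pair from this class, the difference at B3LYP/def2-SVP serves as the estimate at B3LYP-D3(BJ)/def2-SVP, to within 1.0 kcal/mol eight times out of ten; in 126 of the 145 ranked pairs the lower member stays the same; one reaction energy alone shifts by 3.1 kcal/mol in the median, at least double the 0.3 kcal/mol of a difference; what is measured is the change of level, not the error of either level.

In this pair the difference is the same to the tenth at both settings, within the rule's 1.0 kcal/mol; at B3LYP/def2-SVP as at B3LYP-D3(BJ)/def2-SVP, the lower reaction energy belongs to the trimethylsiloxy member.

How often such an estimate holds was counted on some computed cases of the class; for further cases it may hold less often.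

With the geometries unchanged, a better level, ωB97M-V/def2-TZVP, gives reaction energies of -53.3 kcal/mol for the acetoxymethyl member and -56.2 kcal/mol for the trimethylsiloxy member.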